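Start with the bonds. In `Oc1ccc([C:9]#[C:6][CH2:1][O:5][CH:2]=[CH2:4])cc1` the C4-C9 bond forms, joining the vinyl end to the alkyne carbon that bears the phenol ring, and the O5-C1 bond breaks, cutting the ether oxygen away from its methylene group. Around these two events the drawn structures shift as well: C2-O5 rises to a double bond, giving the aldehyde, and C1-C6 rises to a double bond, while C4-C2 drops to a single bond and C6-C9 drops from a triple to a double bond. The product is the allene `Oc1ccc([C:9]([CH2:4][CH:2]=[O:5])=[C:6]=[CH2:1])cc1`. At the transition state the reacting atoms form a ring of six atoms.

How high is the climb over that ring? And which number does a chemist mean when asking for the barrier of this one saddle point?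

An energy needs a convention, and here the level is ωB97M-V/def2-TZVP//B3LYP-D3(BJ)/def2-SVP in the gas phase and the energies are given in electronic energy, unless something else is named; a barrier is counted from the reactant at its lowest located minimum. On that footing the calculation finds a barrier of 34.4 kcal/mol in electronic energy above the reactant at its lowest located minimum at ωB97M-V/def2-TZVP//B3LYP-D3(BJ)/def2-SVP in the gas phase.

What happens when the vibrations are brought in? As for the zero-point energy, going from electronic energy to electronic energy with zero-point energy at B3LYP-D3(BJ)/def2-SVP in the gas phase lowers the barrier, counted from the reactant at its lowest located minimum, by 2.0 kcal/mol. Next comes the thermal correction: going from electronic energy to enthalpy at B3LYP-D3(BJ)/def2-SVP in the gas phase lowers the barrier, counted from the reactant at its lowest located minimum, by 2.4 kcal/mol, and the result is a barrier of 32.0 kcal/mol in enthalpy above the reactant at its lowest located minimum at ωB97M-V/def2-TZVP//B3LYP-D3(BJ)/def2-SVP in the gas phase.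

The free energy of activation is the free energy of the transition state minus the free energy of the starting material. For this rearrangement the computed value is a barrier of 33.6 kcal/mol in free energy (harmonic, 1 atm) above the reactant at its lowest located minimum at ωB97M-V/def2-TZVP//B3LYP-D3(BJ)/def2-SVP in the gas phase. How do the soft, low-frequency vibrations matter? With those handled separately, going from electronic energy to free energy (low modes after Grimme, 1 atm) at B3LYP-D3(BJ)/def2-SVP in the gas phase lowers the barrier, counted from the reactant at its lowest located minimum, by 1.4 kcal/mol.

From where is the count taken? The molecule has a second possible starting point, the minimum that the path itself runs back to, and from there the climb comes out as a barrier of 33.1 kcal/mol in electronic energy above the minimum at the reactant end of the path at ωB97M-V/def2-TZVP//B3LYP-D3(BJ)/def2-SVP in the gas phase.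

What remains is the standard state, and with that changed the calculation arrives at a barrier of 33.0 kcal/mol in free energy (low modes after Grimme, 1 M) above the reactant at its lowest located minimum at ωB97M-V/def2-TZVP//B3LYP-D3(BJ)/def2-SVP in the gas phase.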